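`C[C:5](=O)[O:9]/[C:6](C)=[CH:8]\[C:3](C)=[N:4]\c1ccncc1`

Look at the reacting atoms as drawn. C5 is the carbonyl carbon of an acetyl group, and it sits on O9. O9 sits on C6, which carries a methyl group and is double-bonded to C8, a carbon with one hydrogen. C8 is joined to C3, which carries a second methyl group and is double-bonded to N4. N4 carries a pyridine ring.

Here is the step: `C[C:5](=O)[O:9]/[C:6](C)=[CH:8]\[C:3](C)=[N:4]\c1ccncc1>>C[C:5](=O)[N:4](c1ccncc1)/[C:3](C)=[CH:8]\[C:6](C)=[O:9]`.

What changes? N4-C5 forms and O9-C5 breaks. Along the chain, C6-O9 rises to a double bond and C3-C8 rises to a double bond, while C8-C6 drops to a single bond and N4-C3 drops to a single bond.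

The step drawn here, read from left to right, is a 1,5-shift of an acyl group from oxygen to nitrogen.

How high is the barrier of this step? And how far does that number differ from level to level? The saddle point and the minima on both sides were optimised at B3LYP-D3(BJ)/def2-SVP, and every other level you meet here is a single point on those structures. Barriers are counted from the reactant at its lowest located minimum; unless something else is named they are given in electronic energy, in the gas phase, at B3LYP-D3(BJ)/def2-SVP.

What does leaving the geometry's own level do to the barrier? Take the level that changes the basis set alone. Going from B3LYP-D3(BJ)/def2-SVP to B3LYP-D3(BJ)/def2-TZVP//B3LYP-D3(BJ)/def2-SVP, in electronic energy in the gas phase, raises the barrier, counted from the reactant at its lowest located minimum, by 1.2 kcal/mol. Now keep that basis set and take another functional. Going from B3LYP-D3(BJ)/def2-SVP to ωB97X-D/def2-TZVP//B3LYP-D3(BJ)/def2-SVP, in electronic energy in the gas phase, raises the barrier, counted from the reactant at its lowest located minimum, by 2.3 kcal/mol. Return to the basis set of the geometry's own level, again with another functional. Going from B3LYP-D3(BJ)/def2-SVP to PBE0-D3(BJ)/def2-SVP//B3LYP-D3(BJ)/def2-SVP, in electronic energy in the gas phase, lowers the barrier, counted from the reactant at its lowest located minimum, by 1.5 kcal/mol. One level remains, and it differs from the geometry's own in both functional and basis set. Going from B3LYP-D3(BJ)/def2-SVP to M06-2X/6-311+G(d,p)//B3LYP-D3(BJ)/def2-SVP, in electronic energy in the gas phase, raises the barrier, counted from the reactant at its lowest located minimum, by 2.1 kcal/mol.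

Now for the barriers themselves, in the same order of levels. Your starting number is an 8.5 kcal/mol barrier in electronic energy above the reactant at its lowest located minimum at B3LYP-D3(BJ)/def2-SVP in the gas phase. Then comes a 9.7 kcal/mol barrier in electronic energy above the reactant at its lowest located minimum at B3LYP-D3(BJ)/def2-TZVP//B3LYP-D3(BJ)/def2-SVP in the gas phase. Next you have a 10.7 kcal/mol barrier in electronic energy above the reactant at its lowest located minimum at ωB97X-D/def2-TZVP//B3LYP-D3(BJ)/def2-SVP in the gas phase. After that stands a 6.9 kcal/mol barrier in electronic energy above the reactant at its lowest located minimum at PBE0-D3(BJ)/def2-SVP//B3LYP-D3(BJ)/def2-SVP in the gas phase, and the closing entry is a 10.6 kcal/mol barrier in electronic energy above the reactant at its lowest located minimum at M06-2X/6-311+G(d,p)//B3LYP-D3(BJ)/def2-SVP in the gas phase.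

And how do the two ends of the step lie against each other? You start with a reaction energy in electronic energy between the separate, relaxed molecules of the two sides at B3LYP-D3(BJ)/def2-SVP in the gas phase that comes to -5.1 kcal/mol. Then you have a reaction energy in electronic energy between the separate, relaxed molecules of the two sides at B3LYP-D3(BJ)/def2-TZVP//B3LYP-D3(BJ)/def2-SVP in the gas phase that comes to -3.9 kcal/mol. Next comes a reaction energy in electronic energy between the separate, relaxed molecules of the two sides at ωB97X-D/def2-TZVP//B3LYP-D3(BJ)/def2-SVP in the gas phase that comes to -4.9 kcal/mol. After that stands a reaction energy in electronic energy between the separate, relaxed molecules of the two sides at PBE0-D3(BJ)/def2-SVP//B3LYP-D3(BJ)/def2-SVP in the gas phase that comes to -5.2 kcal/mol, and the closing entry is a reaction energy in electronic energy between the separate, relaxed molecules of the two sides at M06-2X/6-311+G(d,p)//B3LYP-D3(BJ)/def2-SVP in the gas phase that comes to -4.8 kcal/mol.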